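The bonds to be made and broken can be read from the labelled reaction `C[Se][C@H]1C[C@:4]2(C)[N:7]=[CH:1][C@H:2]1[N:8]=[N:5]2>>C[Se][C@H]1C[C:4](C)=[N:7][CH:1]=[CH:2]1.[N:8]#[N:5]`. C4-N5 and N8-C2 break, and no pair of atoms that stands apart in the reactant gains a new bond. The remaining changes are changes of order. C4-N7 rises to a double bond, C2-C1 rises to a double bond, and C1-N7 drops to a single bond. N5-N8 rises from a double to a triple bond and leaves as the dinitrogen molecule `[N:8]#[N:5]`. In the reactant, C4 and C2 are the two bridgeheads, linked by three bridges of two atoms each: N5 and N8; N7 and C1; and a methylene carbon on C4 with, on C2, a carbon bearing the methylselenyl group. C4 also bears a methyl group. Once the nitrogen bridge has left, the other two bridges and the bridgeheads remain as one six-membered ring, `C[Se][C@@H]1C=CN=C(C)C1`. As drawn, from left to right, this step is a retro-Diels-Alder loss of dinitrogen from the bicyclic adduct of an azine and an alkene.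

The saddle point and the minima on both sides were optimised at B3LYP-D3(BJ)/def2-SVP; each other level here is a single point on those geometries. How high does the barrier stand at each level, and how far apart are the numbers? What does each level give for the reaction energy? For the energies below, the level is B3LYP-D3(BJ)/def2-SVP in the gas phase and the energies are given in electronic energy, unless something else is named; a barrier is counted from the reactant at its lowest located minimum.

Three single-point levels stand beside the geometry's own, and the shifts come first. The first two share one basis set and differ in their functionals. Going from B3LYP-D3(BJ)/def2-SVP to B3LYP/6-31G(d)//B3LYP-D3(BJ)/def2-SVP, in electronic energy in the gas phase, lowers the barrier, counted from the reactant at its lowest located minimum, by 1.1 kcal/mol. The next level keeps that basis set and brings the other functional. Going from B3LYP-D3(BJ)/def2-SVP to M06-2X/6-31G(d)//B3LYP-D3(BJ)/def2-SVP, in electronic energy in the gas phase, raises the barrier, counted from the reactant at its lowest located minimum, by 2.9 kcal/mol. The third level has a functional and a basis set of its own. Going from B3LYP-D3(BJ)/def2-SVP to ωB97M-V/def2-TZVP//B3LYP-D3(BJ)/def2-SVP, in electronic energy in the gas phase, raises the barrier, counted from the reactant at its lowest located minimum, by 3.1 kcal/mol.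

The barriers themselves come in the same order of levels. The barrier in electronic energy above the reactant at its lowest located minimum in the gas phase, always with the saddle point and the minima on both sides as optimised at B3LYP-D3(BJ)/def2-SVP, comes to 8.1 kcal/mol at B3LYP-D3(BJ)/def2-SVP, 7.0 kcal/mol at B3LYP/6-31G(d), 11.1 kcal/mol at M06-2X/6-31G(d) and 11.2 kcal/mol at ωB97M-V/def2-TZVP.

Now the two sides of the step: `C[Se][C@H]1C[C@]2(C)N=C[C@H]1N=N2` on one, `C[Se][C@@H]1C=CN=C(C)C1` with `N#N` on the other. The level of the geometries yields a reaction energy in electronic energy between the separate, relaxed molecules of the two sides at B3LYP-D3(BJ)/def2-SVP in the gas phase that comes to -35.9 kcal/mol. Beside it stands a reaction energy in electronic energy between the separate, relaxed molecules of the two sides at B3LYP/6-31G(d)//B3LYP-D3(BJ)/def2-SVP in the gas phase that comes to -39.1 kcal/mol. The next entry is a reaction energy in electronic energy between the separate, relaxed molecules of the two sides at M06-2X/6-31G(d)//B3LYP-D3(BJ)/def2-SVP in the gas phase that comes to -34.3 kcal/mol, and the last is a reaction energy in electronic energy between the separate, relaxed molecules of the two sides at ωB97M-V/def2-TZVP//B3LYP-D3(BJ)/def2-SVP in the gas phase that comes to -38.0 kcal/mol.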